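In the reaction `C[Si](C)(C)[N:3]=[N+:5]=[N-:6].N#C[C:9]#[CH:4]>>C[Si](C)(C)[n:3]1[n:5][n:6][cH:4][c:9]1C#N`, a trimethylsilyl group sits on N3 of the azide and a cyano group sits on C9 of the alkyne. The step drawn here, read from left to right, is a 1,3-dipolar cycloaddition of an azide to an alkyne.

The azide `C[Si](C)(C)[N:3]=[N+:5]=[N-:6]` is an unbranched chain of three nitrogen atoms. N3 carries the silicon atom, which in turn carries three methyl groups; N5, in the middle, bears a formal positive charge; N6, at the other end, bears a formal negative charge and has no substituent. As drawn, N3-N5 and N5-N6 are both double bonds. The alkyne `[CH:4]#[C:9]C#N` is a chain of four heavy atoms with two triple bonds. C4 carries a hydrogen atom, C9 carries the carbon atom of the cyano group, and C9-C4 is the triple bond that reacts. The triple bond within the cyano group lies outside the reacting atoms.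

The two ends of the azide meet the two carbon atoms of the alkyne: N3 bonds to C9, the carbon with the cyano group, and N6 bonds to C4, the carbon with the hydrogen atom. Two bonds form, N3-C9 and N6-C4, and none breaks. At the saddle point the reacting atoms N3, N5, N6, C4 and C9 form a ring of five atoms. The product `C[Si](C)(C)[n:3]1[n:5][n:6][cH:4][c:9]1C#N` has a new five-membered ring of three nitrogen atoms and two carbon atoms, with the silyl group on N3, the cyano group on C9 and the hydrogen atom on C4, and it carries no formal charges.

Gas phase, electronic energies, barriers from the separated molecules; the geometries come from B3LYP-D3(BJ)/def2-SVP. -2.2 kcal/mol: by so much this step's barrier moves from M06-2X/def2-TZVP, 20.3 kcal/mol, to ωB97M-V/def2-TZVP, 18.1 kcal/mol. Among the 131 steps of its class computed alike the median move is -2.7 kcal/mol; between -3.2 kcal/mol and -2.3 kcal/mol lie eight of ten: this step lies over the upper end of that span. What to allow for on a next step of this class computed alike: 0.5 kcal/mol around the barrier at M06-2X/def2-TZVP with the class's median added, as in eight of ten or more of these steps. This step's own sum, 17.6 kcal/mol, misses its barrier at ωB97M-V/def2-TZVP by 0.5 kcal/mol: within the allowance; the allowance is the longer of the span's two sides, so a step beyond the span's nearer end can still lie within the allowance; taken as it is, the barrier at M06-2X/def2-TZVP misses that at ωB97M-V/def2-TZVP by 2.2 kcal/mol; this step is itself among the 131 steps counted.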